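`FC(F)(F)c1ccc(-[n:9]2[n:8][n:2][c:1](C(F)(F)F)[n:7]2)cc1`

Two groups stand next to the atoms that must react: a trifluoromethyl group on C1, and on N9 a phenyl ring that carries a second trifluoromethyl group at its para position. The central ring has five atoms, four of them nitrogen. Drawn in full, the step runs `FC(F)(F)c1ccc(-[n:9]2[n:8][n:2][c:1](C(F)(F)F)[n:7]2)cc1>>FC(F)(F)c1ccc([N-:9][N+:7]#[C:1]C(F)(F)F)cc1.[N:8]#[N:2]`. As drawn, from left to right, this step is a loss of dinitrogen from a 2,5-disubstituted tetrazole to a nitrile imine.

What has to change? As drawn, C1-N2 breaks and N9-N8 breaks. N8 and N2 leave as dinitrogen, and N9, N7 and C1 stay joined as a chain.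

How high should the climb be? The forecaster reasoned that the ring would lose its stabilisation on the way to the saddle point. It expected the strength of the new nitrogen-nitrogen triple bond to develop only late. It thought the trifluoromethyl group on C1 should make C1-N2 cleavage somewhat easier and the dipole less stabilised. It expected the aryl group on N9 to delocalise the charge there and to stabilise the late part of the path.

What about the end of the step? The forecaster expected dinitrogen to be an extremely stable product. It expected that gain to be outweighed by the high-energy dipole and the sacrificed ring, with the step clearly uphill in electronic energy.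

Before any number can answer, what counts as the barrier? The level is ωB97M-V/def2-TZVP//B3LYP-D3(BJ)/def2-SVP in the gas phase and the energies are given in electronic energy, unless something else is named; a barrier is counted from the reactant at its lowest located minimum.

The calculation finds a 47.4 kcal/mol barrier in electronic energy above the reactant at its lowest located minimum at ωB97M-V/def2-TZVP//B3LYP-D3(BJ)/def2-SVP in the gas phase. The blind forecast of 41.0 kcal/mol for the barrier in electronic energy above the reactant at its lowest located minimum at ωB97M-V/def2-TZVP//B3LYP-D3(BJ)/def2-SVP in the gas phase was 6.4 kcal/mol too low.

Is that figure tied to one functional and basis set? Which figures do other levels give on the same geometries? With the saddle point and the minima on both sides kept as optimised at B3LYP-D3(BJ)/def2-SVP, the barrier in electronic energy above the reactant at its lowest located minimum in the gas phase comes to 39.1 kcal/mol at B3LYP-D3(BJ)/def2-SVP, 38.9 kcal/mol at B3LYP-D3(BJ)/6-31G(d), 48.0 kcal/mol at PBE0-D3(BJ)/def2-SVP, 46.7 kcal/mol at ωB97X-D/6-311+G(d,p) and 47.4 kcal/mol at ωB97M-V/def2-TZVP.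

How large is each shift against the level of the geometry itself? With the functional kept, in electronic energy in the gas phase, the change from B3LYP-D3(BJ)/def2-SVP to B3LYP-D3(BJ)/6-31G(d)//B3LYP-D3(BJ)/def2-SVP moves the barrier, counted from the reactant at its lowest located minimum, by 0.2 kcal/mol, which counts as about the same. With the basis set kept and the functional changed, in electronic energy in the gas phase, the change from B3LYP-D3(BJ)/def2-SVP to PBE0-D3(BJ)/def2-SVP//B3LYP-D3(BJ)/def2-SVP raises the barrier, counted from the reactant at its lowest located minimum, by 8.9 kcal/mol. With both changed, in electronic energy in the gas phase, the change from B3LYP-D3(BJ)/def2-SVP to ωB97X-D/6-311+G(d,p)//B3LYP-D3(BJ)/def2-SVP raises the barrier, counted from the reactant at its lowest located minimum, by 7.6 kcal/mol.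

What does a surrounding continuum do to the climb? Take one solvent first: going from the gas phase to a conductor-like polarizable continuum model of toluene at B3LYP-D3(BJ)/def2-SVP, in electronic energy, raises the barrier, counted from the reactant at its lowest located minimum, by 1.4 kcal/mol. A second model of that solvent gives a second figure: going from the gas phase to the SMD (solvation model based on density) continuum model of toluene at B3LYP-D3(BJ)/def2-SVP, in electronic energy, raises the barrier, counted from the reactant at its lowest located minimum, by 2.1 kcal/mol. For the other solvent, going from the gas phase to a conductor-like polarizable continuum model of acetonitrile at B3LYP-D3(BJ)/def2-SVP, in electronic energy, raises the barrier, counted from the reactant at its lowest located minimum, by 2.4 kcal/mol. With that solvent's second model, going from the gas phase to the SMD (solvation model based on density) continuum model of acetonitrile at B3LYP-D3(BJ)/def2-SVP, in electronic energy, raises the barrier, counted from the reactant at its lowest located minimum, by 3.6 kcal/mol.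

Where does the step lead? The step closes with an 18.4 kcal/mol reaction energy in electronic energy between the minima at the two ends of the path at B3LYP-D3(BJ)/def2-SVP in the gas phase. The calculation also brings a 20.7 kcal/mol reaction energy in electronic energy between the minima at the two ends of the path at ωB97M-V/def2-TZVP//B3LYP-D3(BJ)/def2-SVP in the gas phase. Finally comes a 22.0 kcal/mol reaction energy in electronic energy between the separate, relaxed molecules of the two sides at ωB97M-V/def2-TZVP//B3LYP-D3(BJ)/def2-SVP in the gas phase. The blind forecast of 19.0 kcal/mol for the reaction energy in electronic energy between the separate, relaxed molecules of the two sides at ωB97M-V/def2-TZVP//B3LYP-D3(BJ)/def2-SVP in the gas phase was 3.0 kcal/mol too low.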